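In `C[Si:5](C)(C)[O:2]/[CH:6]=[CH:4]\[C:8](c1ccncc1)=[O:3]>>C[Si:5](C)(C)[O:3]/[C:8](c1ccncc1)=[CH:4]\[CH:6]=[O:2]`, the bond to be made is O3-Si5 and the bond to be broken is O2-Si5. The step drawn here, read from left to right, is a 1,5-shift of a silyl group between the two oxygens of a silyl enol ether of a 1,3-dicarbonyl compound. The reactant, `C[Si:5](C)(C)[O:2]/[CH:6]=[CH:4]\[C:8](=[O:3])c1ccncc1`, has a chain of three carbons with an oxygen at each end: O2 on C6, then C4, then C8 with O3. O2 joins C6 to Si5 through single bonds, and Si5 also bears three methyl groups. C6 and C4 each carry one hydrogen and share a double bond, across which O2 and C8 stand cis as drawn. C8 is a carbonyl carbon: it holds O3 by a double bond and also bears a pyridine ring, attached through the ring carbon opposite the nitrogen. O3 has no other bonding partner in the reactant.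

Besides the two bonds to silicon, four bonds of the chain change in the same step. C8-C4 rises to a double bond and C6-O2 rises to a double bond, while O3-C8 drops to a single bond and C4-C6 drops to a single bond. The methyl groups on Si5 and the pyridine ring keep all their bonds. In the product, `C[Si:5](C)(C)[O:3]/[C:8](=[CH:4]\[CH:6]=[O:2])c1ccncc1`, O3 carries the trimethylsilyl group, and C8 bears O3, the pyridine ring and a double bond to C4, across which O3 and C6 stand cis as drawn. C6 is now an aldehyde carbon, with its hydrogen and a double bond to O2.

Counted from the reactant at its lowest located minimum: electronic energies, gas phase, geometries from B3LYP-D3(BJ)/def2-SVP throughout. 12.4 kcal/mol at B3LYP/def2-SVP, 11.1 kcal/mol at B3LYP-D3(BJ)/def2-SVP: this step's barrier moves by -1.3 kcal/mol between the two. Over 96 steps of the class, computed alike, that change has a median of -0.3 kcal/mol; its middle eight tenths run from -0.8 kcal/mol to +0.4 kcal/mol: this step lies under the lower end of that span. A small median move, -0.3 kcal/mol: what counts on a next step of this class computed alike is the allowance, 0.7 kcal/mol around the barrier at B3LYP/def2-SVP with the median added: it held in eight of ten or more of these steps. For this step the sum did not come within the allowance: 12.1 kcal/mol, 1.0 kcal/mol from its barrier at B3LYP-D3(BJ)/def2-SVP; without the median added the miss is 1.3 kcal/mol; this step is one of the 96 steps counted.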